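`[H]/[N:7]=[C:2](C)/[CH:5]=[N:8]\C`

The ring in which the bonds change has four members: N7, C2, C5 and N8. In the reactant `[H]/[N:7]=[C:2](C)/[CH:5]=[N:8]\C` these atoms make an open chain. N7 bears a hydrogen and is doubly bonded to C2, which carries a methyl group. C2 is singly bonded to C5, and C5 is doubly bonded to N8, which carries the other methyl group. The two nitrogen atoms are the ends of the chain, and no bond joins them. In the product `C[n:8]1[nH:7][c:2](C)[cH:5]1` the ends are joined, so the chain has become a closed ring made of the same four atoms, with every substituent still on the atom that held it at the start.

Only one bond is new as drawn: N8-N7 forms. The remaining three links of the chain are kept and change only in their order. In the drawing, C2-N7 drops to a single bond. Likewise C5-N8 drops to a single bond. In the middle of the chain, C2-C5 rises to a double bond. No bond breaks, and no atom leaves or enters the molecule.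

For a discussion of this single case, the drawn structures leave several things open. How long is the contact between the two nitrogen atoms at a given point of the path, and how much bonding does it carry there? Where on the path does the transition state lie? Do the four bonds change in one stage or in several? And how high is the barrier? What can be shown here is limited to one computed path, and the conventions come in ahead of any value. For the bonding, charges are IAO charges and bond orders are Wiberg bond orders in the IAO basis. For the energies, the level is B3LYP-D3(BJ)/def2-SVP in the gas phase and the energies are given in electronic energy, unless something else is named; a barrier is counted from the minimum at the reactant end of the path.

The place to begin is near the reactant end of the path, and the thing to look at in the molecule is the distance between N7 and N8. In the calculation, 8% into the stretch of the path in which the bonds change, the electronic energy at B3LYP-D3(BJ)/def2-SVP in the gas phase stands at 49.2 kcal/mol above the minimum at the reactant end of the path; N8-N7 is 2.23 Å long (bond order 0.16).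

Whether the other three bonds have a timing of their own is the next question. On this, along the path the bonds change in one stage. For the new bond itself, N8-N7 reaches half of its change at 43% of the stretch of the path in which the bonds change.

The position of the saddle point comes next: the transition state lies at 48% of that stretch. A second criterion is available, and judged by how far the bond changes have come, the transition state is central.

The following point to inspect lies just beyond the saddle point, again with the eye on the two nitrogen atoms. There, 50% into the stretch of the path in which the bonds change, the electronic energy at B3LYP-D3(BJ)/def2-SVP in the gas phase stands at 70.0 kcal/mol above the minimum at the reactant end of the path; N8-N7 is 1.98 Å long (bond order 0.65).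

What remains is the height of the climb. The path's own level yields a 70.1 kcal/mol barrier in electronic energy above the minimum at the reactant end of the path at B3LYP-D3(BJ)/def2-SVP in the gas phase. An energy evaluated on the same geometries comes out as a 70.9 kcal/mol barrier in electronic energy above the minimum at the reactant end of the path at ωB97M-V/def2-TZVP//B3LYP-D3(BJ)/def2-SVP in the gas phase.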